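`C[C:1]#[N+:4][CH2-:6].C[C:9]#[C:7]c1ccco1`

Methyl groups sit on two of the four reacting carbons, C1 and C9, a furan ring sits on C7, and C6 carries two hydrogens. The reaction as drawn is `C[C:1]#[N+:4][CH2-:6].C[C:9]#[C:7]c1ccco1>>C[C:1]1=[N:4][CH2:6][C:9](C)=[C:7]1c1ccco1`. As drawn, from left to right, this step is a 1,3-dipolar cycloaddition of a nitrile ylide to an alkyne. The nitrile ylide `C[C:1]#[N+:4][CH2-:6]` has a chain of three reacting atoms, C1, N4 and C6, with its methyl group on C1 as the only carbon substituent of that chain. C1 is joined to N4 by a triple bond, N4 bears the formal positive charge, and C6, a methylene end, bears the formal negative charge. The alkyne `C[C:9]#[C:7]c1ccco1` holds the triple bond C7-C9 between two carbons that carry no hydrogen. C9 bears its methyl group, and C7 is bonded to the furan ring at the ring carbon next to the ring oxygen. That furan ring has four carbons and one oxygen, and none of its bonds changes in this step. Two bonds form: C1-C7 joins the methyl-bearing end of the ylide to the furan-bearing alkyne carbon, and C6-C9 joins the methylene end to the methyl-bearing alkyne carbon. The product `C[C:1]1=[N:4][CH2:6][C:9](C)=[C:7]1c1ccco1` is neutral at every atom and holds a new five-membered ring of C1, N4, C6, C9 and C7. In that ring, C7-C9 is a double bond, N4 has a double bond to C1, and C6 is a methylene group between N4 and C9. Gas phase, electronic energies, barriers from the separated molecules; the geometries come from B3LYP-D3(BJ)/def2-SVP. This step's barrier is 5.3 kcal/mol at B3LYP-D3(BJ)/def2-SVP and 8.3 kcal/mol at ωB97M-V/def2-TZVP: it moves by +3.0 kcal/mol. Among the 50 steps of its class computed alike the median move is +2.9 kcal/mol; between +2.4 kcal/mol and +4.6 kcal/mol lie eight of ten: this step lies inside that span. What to allow for on a next step of this class computed alike: 1.7 kcal/mol around the barrier at B3LYP-D3(BJ)/def2-SVP with the class's median added, as in eight of ten or more of these steps. For this step too the sum came within the allowance: 8.2 kcal/mol, 0.1 kcal/mol from its barrier at ωB97M-V/def2-TZVP; without the median added the miss is 3.0 kcal/mol; this step is itself among the 50 steps counted.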